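How high is the barrier for `C[C:5]([CH:1]=[CH2:4])=[CH2:2].CN(C)C(=O)[C:9]#[C:7]C(F)(F)F>>CN(C)C(=O)[C:9]1=[C:7](C(F)(F)F)[CH2:2][C:5](C)=[CH:1][CH2:4]1`, and what does its transition state look like?

Good question, and let us take it the way somebody would who has only the structures in front of them. The forecaster's first thought was that both groups on the alkyne would withdraw electrons, and it reasoned that the alkyne would therefore suit the diene well. It also expected the methyl group on C5 to make the diene a slightly better donor. The forecaster thought that an alkyne should react less readily than a comparably activated alkene, and it expected the transition state to cost entropy. It guessed a figure for the barrier by weighing these thoughts. The forecaster reasoned that the amide carbonyl would polarize the alkyne more strongly than the other group, and that C7 would become the more electrophilic end. It expected C2-C7 to be the shorter and more advanced of the two forming bonds, and it guessed a length for each. The forecaster judged that both forming bonds would be long next to a finished bond, and that the alkyne would bend only partly. The forecaster concluded that the transition state would sit centrally on the path, neither early nor late.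

Now let us look closely at what is drawn.

The step drawn here, read from left to right, is a Diels-Alder reaction with an alkyne as the dienophile.

Turning an acyl group about its bond to the alkyne carbon can give more than one saddle point, and only one of them is given here, so its barrier is not shown to be the lowest; a check of eight reactions of amide, aldehyde, trifluoromethyl ketone and diester alkynes (b3lyp-d3bj with def2-svp, up to five starts each) found two to four, the two lowest about the same in height on six, close on two.

Partner A is `[CH2:4]=[CH:1][C:5](=[CH2:2])C`, which bears C1, C2, C4 and C5, and partner B is `CN(C)C(=O)[C:9]#[C:7]C(F)(F)F`, which bears C7 and C9. In partner A, C5 carries the methyl group, C1 carries one hydrogen, and C2 and C4 are the methylene ends. In partner B, C7 carries the trifluoromethyl group and C9 carries the dimethylamide group. Two bonds form, C2-C7 and C4-C9, and they close a six-membered ring in the product. C1-C5 rises to a double bond. C4-C1 drops to a single bond, and C5-C2 drops to a single bond. C9-C7 is drawn triple on the left and double on the right.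

Take the journey itself next. The path has a single stage.

With the drawing clear, ask how close the reacting carbons have come at the saddle point. The optimised structure has a C4-C9 distance of 2.49 Å at the transition state. The forecast of 2.35 Å for C4-C9 was 0.14 Å too short, which counts as a hit. The structure also has a C2-C7 distance of 2.16 Å. The forecast of 2.15 Å for C2-C7 was 0.01 Å too short, which counts as a hit. For scale, the finished ring has a C4-C9 distance of 1.51 Å at the product end of the path and a C2-C7 distance of 1.51 Å.

Lengths are one way to measure the distance travelled, and bond orders are another. You need one convention for them: by bond order is meant the Wiberg bond order in the IAO basis, by charge the IAO charge, at B3LYP-D3(BJ)/def2-SVP. At the saddle point the new bonds show a C4-C9 bond order of 0.20 at the transition state and a C2-C7 bond order of 0.34. C4-C9 has covered 20% of the way to its product bond order, and C2-C7 has covered 33% of the way to its product bond order. The two forming bonds have made 26% of their change in bond order on average. The bonds of the diene show a C1-C5 bond order of 1.26, a C4-C1 bond order of 1.66 and a C5-C2 bond order of 1.51. The alkyne carbons show a C9-C7 bond order of 2.40. The saddle point also has a synchronicity of 0.75 at the transition state. The blind forecast that the transition state would be central does not hold: this is an early transition state.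

Turn now to the frontier orbitals of the two molecules: the gap from the HOMO of partner B to the LUMO of partner A at B3LYP-D3(BJ)/def2-SVP, 6.5 eV, is larger than the gap from the HOMO of partner A to the LUMO of partner B at B3LYP-D3(BJ)/def2-SVP, 4.8 eV.

Energies come last, and they need a convention as well: energies are given in free energy (low modes after Grimme, 1 atm) at ωB97M-V/def2-TZVP//B3LYP-D3(BJ)/def2-SVP in the gas phase and a barrier is counted from the separated molecules, unless something else is named. The step as a whole comes with a -51.9 kcal/mol reaction energy at ωB97M-V/def2-TZVP//B3LYP-D3(BJ)/def2-SVP in the gas phase, in free energy (low modes after Grimme, 1 atm), between the separate, relaxed molecules of the two sides. Reaching the saddle point costs each molecule energy, and the electronic distortion energy of partner A at B3LYP-D3(BJ)/def2-SVP in the gas phase, 13.8 kcal/mol, is larger than that of partner B, 11.5 kcal/mol. Against that distortion stands an electronic interaction energy of -17.5 kcal/mol between the two distorted partners at the transition state at B3LYP-D3(BJ)/def2-SVP in the gas phase. That brings us to the height you asked about. First comes a barrier of 7.9 kcal/mol at B3LYP-D3(BJ)/def2-SVP in the gas phase, in electronic energy, above the separated molecules. With the saddle point and the minima on both sides kept as optimised at B3LYP-D3(BJ)/def2-SVP, the barrier in free energy (low modes after Grimme, 1 atm) above the separated molecules in the gas phase comes to 22.5 kcal/mol at B3LYP-D3(BJ)/def2-SVP, 25.5 kcal/mol at M06-2X/6-31G(d), 28.7 kcal/mol at M06-2X/def2-TZVP, 24.1 kcal/mol at PBE0-D3(BJ)/def2-TZVP and 28.7 kcal/mol at ωB97M-V/def2-TZVP. The blind forecast of 25.0 kcal/mol for the barrier in free energy (low modes after Grimme, 1 atm) above the separated molecules at ωB97M-V/def2-TZVP//B3LYP-D3(BJ)/def2-SVP in the gas phase was 3.7 kcal/mol too low.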